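What sits at the reacting atoms? In `C[C:6]#[N+:1][S-:7]`, a nitrile sulfide, C6 carries a methyl group and is triply bonded to N1, which bears the formal positive charge; S7, at the end of the chain, bears the formal negative charge. In `COC[C:2](c1ncco1)=[O:9]`, a ketone, the carbonyl carbon C2 carries a methoxymethyl group and an oxazole ring, joined through the ring carbon between its nitrogen and oxygen. O9 is the carbonyl oxygen.

What do the two molecules give? The product is `COC[C@:2]1(c2ncco2)[S:7][N:1]=[C:6](C)[O:9]1`. As drawn, from left to right, this step is a 1,3-dipolar cycloaddition of a nitrile sulfide to a carbonyl group.

Which bonds are new? C6-O9 forms, and S7-C2 forms.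

Which bonds are gone? No bond breaks as drawn. C6-N1 drops to a double bond, and O9-C2 drops to a single bond.

What does the product hold? Beside the oxazole it has a new five-membered ring, made of two carbons, one oxygen, one sulfur and one nitrogen. C2 now carries four different groups: S7, O9, the methoxymethyl group and the oxazole ring. It is a stereocentre, drawn with one configuration. The product carries no formal charges.

Reaction energies are differences between the separate, relaxed molecules of the two sides; the comparison is of electronic energies in the gas phase; the geometries come from B3LYP-D3(BJ)/def2-SVP and stay the same at both levels. At B3LYP/def2-SVP this step's reaction energy is -23.3 kcal/mol; at B3LYP-D3(BJ)/def2-SVP it is -31.8 kcal/mol: a shift of -8.5 kcal/mol. Among the 63 steps counted for this class, the shift has its median at -7.3 kcal/mol; -9.4 kcal/mol to -5.6 kcal/mol holds eight of ten; among those counted, this step lies inside that span. With a further step of this class in hand, take 7.3 kcal/mol off the value at B3LYP/def2-SVP, and the result estimates its reaction energy at B3LYP-D3(BJ)/def2-SVP, with a margin of 2.1 kcal/mol, as far as that span reaches from the median; the margin is on the shift between the two levels alone, not on how accurate either level is. This step by the rule: -23.3 kcal/mol less 7.3 kcal/mol comes to -30.6 kcal/mol, where B3LYP-D3(BJ)/def2-SVP gives -31.8 kcal/mol; the difference, 1.2 kcal/mol, is inside the margin. On the same geometries the more reliable ωB97M-V/def2-TZVP gives this step a reaction energy of -39.1 kcal/mol.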